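`N#CC[C:9](=[CH2:1])[CH2:8][O:5][C:3](C(F)(F)F)=[NH:4]`

A trifluoromethyl group sits on C3, and C3 is double-bonded to N4 and single-bonded to O5. O5 is joined to the methylene carbon C8, and C8 is joined to C9. C9 carries a cyanomethyl group and a double bond to the methylene end C1. The step as drawn is `N#CC[C:9](=[CH2:1])[CH2:8][O:5][C:3](C(F)(F)F)=[NH:4]>>N#CC[C:9]([CH2:1][NH:4][C:3](C(F)(F)F)=[O:5])=[CH2:8]`. As drawn, from left to right, this step is a [3,3]-sigmatropic rearrangement of an allylic imidate to an amide (the Overman type). N4-C1 forms and O5-C8 breaks, while C3-O5 rises to a double bond, N4-C3 drops to a single bond, C8-C9 rises to a double bond and C9-C1 drops to a single bond.

From these structures the forecaster reasoned that a concerted shift should pass through a single transition state and that the path would run in one stage. The forecaster argued that the trifluoromethyl group should make O5 a better leaving group and, mistakenly, that the cyanomethyl group, which in fact withdraws electrons inductively, should stabilise positive character at the allylic end. On that reasoning, both effects were expected to make O5-C8 change before N4-C1. The forecaster judged that the transition state should be central, since the breaking bond should be loosened by then. The forecaster reasoned that the electron-poor imidate should lower the barrier somewhat.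

The calculated transition state places the reacting atoms in a ring of six atoms, in the chair form. Unless the sentence names something else, read every energy as electronic energy at B3LYP-D3(BJ)/def2-SVP in the gas phase and every barrier as measured from the minimum at the reactant end of the path. The charges are IAO charges and the bond orders are of Wiberg's kind, in the IAO basis. The bonds to watch along the path are N4-C1 and O5-C8: once 24% of the stretch of the path in which the bonds change lies behind, the electronic energy at B3LYP-D3(BJ)/def2-SVP in the gas phase has come to 28.2 kcal/mol above the minimum at the reactant end of the path; N4-C1 measures 2.37 Å (bond order 0.13), O5-C8 measures 1.76 Å (0.63).

Where does the transition state lie? The transition state comes at 44% of the stretch of the path in which the bonds change. The blind forecast that the transition state would be central holds: early or late is judged here by the bond orders: on average the two forming and breaking bonds have come 45% of their way at the transition state (early under 40%, late over 60%), which makes it central; the place on the way, in per cent of the stretch, is a second measure. O5-C8 reaches half of its change at 38% of the stretch of the path in which the bonds change, and N4-C1 reaches half of its change at 57% of that stretch. Concerning the sequence of the two bonds, the blind forecast that O5-C8 would change before N4-C1 along the path has the numbers leaning in its favour: they put O5-C8 ahead, though not by enough on every measure for a firm call. As for the course of the path, the forecast that the path would run in one stage holds: along the path the bonds change in one stage.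

How high is the barrier? In the calculation the saddle point stands at a 37.0 kcal/mol barrier above the minimum at the reactant end of the path, in electronic energy at ωB97M-V/def2-TZVP//B3LYP-D3(BJ)/def2-SVP in the gas phase. The computed path itself has a 32.7 kcal/mol barrier above the minimum at the reactant end of the path, in electronic energy at B3LYP-D3(BJ)/def2-SVP in the gas phase. The blind forecast of 28.0 kcal/mol for the barrier in electronic energy above the minimum at the reactant end of the path at B3LYP-D3(BJ)/def2-SVP in the gas phase lies 4.7 kcal/mol under the calculated value.

Now N4-C1 and O5-C8 once more: once 96% of the stretch of the path in which the bonds change lies behind, the electronic energy at B3LYP-D3(BJ)/def2-SVP in the gas phase has come to 7.5 kcal/mol above the minimum at the reactant end of the path; N4-C1 measures 1.57 Å (bond order 0.89), O5-C8 measures 2.41 Å (0.04). The path goes on beyond the point at 96% of that stretch: the energy there is still 27.0 kcal/mol above the minimum at the product end of the path. The calculation gives a -19.5 kcal/mol reaction energy between the minima at the two ends of the path, in electronic energy at B3LYP-D3(BJ)/def2-SVP in the gas phase.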